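`CO[CH2:6][CH2:8][S@:7](C)=[O:9]`

A methoxy group sits on C6 and a sulfinyl sulfur, S7, sits on the neighbouring carbon, C8, in the reaction as drawn: `CO[CH2:6][CH2:8][S@:7](C)=[O:9]>>CO[CH:6]=[CH2:8].C[S:7][OH:9]`. As drawn, from left to right, this step is a sulfoxide syn elimination.

The reactant `CO[CH2:6][CH2:8][S@:7](C)=[O:9]` is a sulfoxide with a two-carbon chain between its two groups: the methoxy oxygen is joined to C6, C6 to C8, and C8 to S7. C6 carries two hydrogens, one of them named H6, and C8 carries two hydrogens of its own. S7 bears C8, a methyl group and O9, the oxygen drawn with a double bond to sulfur, and the drawing gives S7 a defined configuration. C6 and C8 are joined by a single bond in the reactant, and O9 bears no hydrogen. The reacting atoms run as a chain from C6 through C8 and S7 to O9, with H6 attached at the C6 end and O9 at the other end.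

Five bonds change. H6-O9 forms. H6-C6 breaks, and C8-S7 breaks, which separates the sulfur from the carbon chain. C6-C8 rises to a double bond, and S7-O9 drops to a single bond. The methoxy group stays on C6 and the methyl group stays on S7.

One molecule gives two. One product, `[CH2:8]=[CH:6]OC`, is methyl vinyl ether: its new carbon-carbon double bond has the methoxy group at C6 and a methylene end at C8. The other, `C[S:7][OH:9]`, is a sulfenic acid, in which S7 bears its methyl group and O9, and O9 now bears the former H6.

Both barriers count from the reactant at its lowest located minimum, at B3LYP-D3(BJ)/def2-SVP, with geometries and harmonic frequencies of that level, as an ideal gas at 298.15 K and 1 atm; in this class one molecule passes through the saddle point. From electronic to Gibbs free energy a barrier adds three changes: zero-point energy, thermal enthalpy, and entropy times minus the temperature. In electronic energy 26.0 kcal/mol, in free energy 22.4 kcal/mol: this reaction's correction comes to -3.6 kcal/mol. In the 66 reactions counted for this class the median correction is -4.0 kcal/mol, four in five from -4.8 kcal/mol to -3.1 kcal/mol; here it lies inside that range. For a further reaction of the class: its electronic barrier less 4.0 kcal/mol, margin 0.9 kcal/mol: enough in at least four of five counted reactions. For this reaction the median correction gives 22.0 kcal/mol, the computed barrier 22.4 kcal/mol: a gap of 0.4 kcal/mol, inside the margin. B3LYP-D3(BJ)/def2-SVP puts this step's electronic barrier too low: on the same geometries ωB97M-V/def2-TZVP gives 39.6 kcal/mol.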